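Start with the rings of case A, `[c:5]1(cc(c(cc1)C)C)[C@@H:4]1[N:2]([C:3](/[CH:7]=C/c2ccc(cc2)OC)=[O:1])[CH2:6]CS1`: a saturated thiazolidine ring holds the ring nitrogen N2, which carries the acyl carbon C3. C4 sits between N2 and the ring sulfur and holds a dimethylphenyl ring through C4-C5. A methoxyphenyl ring reaches C3 through an alkene that ends at C7. Case B, `[C@H]1(COc2ccc(cc2)Cl)[CH2:15][N:8]([C:12](=[O:10])[CH3:13])[C@H:9](O1)[c:14]1[cH:11]cc(cc1)Cl`, is built on a saturated oxazolidine ring instead. Its nitrogen N8 carries an acetyl group, C9 sits between N8 and the ring oxygen and holds a chlorophenyl ring through C9-C14, and the ring carbon beside C15 carries a chlorophenoxymethyl arm. At the moving part the drawings are alike: a carbonyl carbon sits on a ring nitrogen, and that nitrogen has a ring methylene on one flank and an aryl-bearing ring carbon on the other. Each shows a rotation about the carbon-nitrogen bond of a tertiary amide. The difference at the carbonyl carbon is its remaining partner, the alkene carbon C7 on C3 and the methyl carbon C13 on C12. These molecules differ in more than the groups beside the axis. Quick note on method before walking through case A. The energies and coordinates were produced by the neural network potential OrbMol v2. Which ring neighbour of N2 faces O1 along the way? C6 and C4 of case A trade places: C6 is on the side of O1 in the first minimum, C4 in the second minimum. Now track the bond that turns, then its neighbours. C3-N2 of case A is 1.37 Å in the first minimum, 1.45 Å at the saddle point and 1.40 Å in the second minimum. A turn about C7-C3 of case A comes with the motion, and C4-C5 of case A turns as well on the way. The potential mimics ωB97M-V in def2-TZVPD. Now for the energies of case A. The measure is gas-phase electronic energy, from the starting minimum. The path crosses a saddle point 11.4 kcal/mol above the start for case A. One starting conformer of each molecule was followed. The second minimum of case A sits 8.1 kcal/mol above the first. On to case B, where the acetyl oxygen O10 is my reference point for the ring neighbours of N8. In the first minimum C15 of case B stands on the side of O10, and in the second minimum C9 does. At the saddle point the dihedral angle O10-C12-N8-C15 of case B comes to 68°; it is about 0° in the first minimum and about -165° in the second minimum. The torsion angle O10-C12-N8-C9 of case B moves from about 180° through -51° at the transition state to about -5°. At the saddle point C15 and C9 of case B straddle the carbonyl plane and lean toward O10. Next come the bonds at the acetyl group and the geometry at its nitrogen. C12-N8 of case B is 1.36 Å in the first minimum, 1.45 Å at the saddle and 1.36 Å in the second minimum. The total of the bond angles around N8 of case B moves from 360° through about 330° at the transition state to 358°. In the first minimum C12-O10 of case B is 1.22 Å, at the transition state 1.20 Å, in the second minimum 1.22 Å. At the transition state C12-C13 of case B comes to 1.50 Å; it is 1.51 Å in the first minimum and 1.51 Å in the second minimum. The aryl ring on C9 sits beside the nitrogen, and I follow it too. The group joined through C9-C14 of case B turns as well. The torsion N8-C9-C14-C11 of case B reads 99° at the saddle, against about 35° in the first minimum and about 70° in the second minimum. This walk goes over a saddle point 17.5 kcal/mol above the start for case B. Each molecule has one computed saddle point here, and more may exist. The end minus the start of case B is 0.8 kcal/mol, too little to call one the lower. Finally, put the saddles of the pair side by side. The barrier of case B is 6.1 kcal/mol higher than that of case A.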